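`C/[CH:9]=[N+:8](\[C:3]#N)[CH2-:2]`

Reading the drawing for my notes: the reacting atoms are C2, N8 and C3. C3 is the carbon of a cyano group attached directly to N8. The same nitrogen carries C2, a methylene end with two hydrogens, and C9, a carbon with one hydrogen and a methyl group, joined to N8 by a double bond. The reaction as drawn: `C/[CH:9]=[N+:8](\[C:3]#N)[CH2-:2]>>C/[CH:9]=[N:8]/[CH2:2][C:3]#N`.

What changes in this step is this: a carbon-carbon bond forms and a carbon-nitrogen bond breaks; the class of this step holds steps that start from one molecule, taken from a public data set and computed anew, that share one pattern of such changes with it. Membership goes by the changing bonds and by which of them share an atom, not by what else the molecule bears; the largest member has 10 non-hydrogen atoms.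

The reactant, `[CH2-:2]/[N+:8]([C:3]#N)=[CH:9]/C`, is one overall neutral molecule with two formal charges on neighbouring atoms: plus on N8, minus on C2. C3 is bonded to N8 and has no bond to C2 as drawn, though the two atoms share N8 as a neighbour. In this step C2-C3 forms and N8-C3 breaks, and the cyano group passes from N8 to C2. C3 is the one atom common to both changing bonds. The product, `C/[CH:9]=[N:8]/[CH2:2][C:3]#N`, is an imine with no formal charges. New in it is the C2-C3 bond: C2 now bears the cyano group and two hydrogens, while N8 bears C2 and C9 alone.

Measured from the minimum at the reactant end of the path, the two barriers share one level, B3LYP-D3(BJ)/def2-SVP, which also gave geometries and harmonic frequencies; the gas counts as ideal, 1 atm, 298.15 K; in this class one molecule passes through the saddle point. A free energy of activation holds more than the electronic barrier: the changes in zero-point energy and thermal enthalpy, and the entropy change times minus the temperature. For this step the calculation gives 24.5 kcal/mol in electronic energy and 24.6 kcal/mol in free energy: its correction is +0.1 kcal/mol. A lone molecule gives up neither its translation nor much of its rotation on the way up, so the entropy term stays small: +1.2 kcal/mol. Over 135 counted steps of the class: a median correction of -1.6 kcal/mol, -3.1 kcal/mol to -0.2 kcal/mol for four in five; this step's correction lies over that range. For a further step of the class: its electronic barrier less 1.6 kcal/mol, margin 1.5 kcal/mol: enough in at least four of five counted steps. The rule's answer for this step is 22.9 kcal/mol, the calculated barrier 24.6 kcal/mol; they part by 1.7 kcal/mol: outside the margin.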